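How much does it cost to open the four-membered ring in this step, and how far has the ring given way at the top of the climb?

The step as drawn is `C1COC([C@@H:7]2[N:6]=[CH:3][CH2:9]2)O1>>C1COC(/[CH:7]=[N:6]\[CH:3]=[CH2:9])O1`.

The step drawn here, read from left to right, is a four-electron ring opening of a 1-azetine.

What do the structures ask for? The reactant holds a four-membered ring with one nitrogen and three carbons. Its atoms run C7, N6, C3, C9, and C3 and N6 share the one double bond of that ring. C9 is a methylene carbon. C7 carries a hydrogen and a second ring, five-membered, with two oxygen atoms, attached through the carbon between those oxygens. That group therefore sits directly on one end of the bond that has to go.

Which bonds change? C9-C7 breaks, and nothing new forms. The ring is gone in the product, an open chain with N6 between C7 and C3. C9-C3 rises to a double bond, N6-C7 rises to a double bond, and C3-N6 drops to a single bond.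

How far has the breaking bond stretched at the saddle point? The calculation locates a saddle point with a single imaginary frequency of 656i cm-1. Along the path, the structures run from C9-C7 at 1.56 Å at the reactant end of the path to C9-C7 at 2.12 Å at the transition state.

How far has each bond come there? Here, bond orders are Wiberg bond orders in the IAO basis and charges are IAO charges, at B3LYP-D3(BJ)/def2-SVP. The bond being broken stands with C9-C7 with a bond order of 0.55 at the transition state, and C9-C7 has covered 47% of the way to its product bond order. The three remaining bonds appear as C9-C3 with a bond order of 1.36, N6-C7 with a bond order of 1.34 and C3-N6 with a bond order of 1.57.

Where between reactant and product does this point lie, and does anything stand between the two ends? This is a central transition state. The path has a single stage.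

Does charge pass from one carbon of the breaking bond to the other? At the methylene end, the path has a charge of -0.29 e on C9 at the reactant end of the path and a charge of -0.33 e on C9 at the transition state. At the carbon bearing the oxygen ring, it has a charge of 0.00 e on C7 at the reactant end of the path and a charge of 0.04 e on C7 at the transition state.

How high is the climb to this structure? For the energies, unless something else is named, an energy here is an electronic energy at ωB97M-V/def2-TZVP on geometries from B3LYP-D3(BJ)/def2-SVP in the gas phase, and a barrier is counted from the reactant at its lowest located minimum. The calculation assigns the ring opening a barrier in electronic energy above the reactant at its lowest located minimum at ωB97M-V/def2-TZVP//B3LYP-D3(BJ)/def2-SVP in the gas phase that comes to 38.1 kcal/mol.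

And where does the step end, with the open chain in hand? The balance of the step is a reaction energy in electronic energy between the separate, relaxed molecules of the two sides at ωB97M-V/def2-TZVP//B3LYP-D3(BJ)/def2-SVP in the gas phase that comes to 0.3 kcal/mol.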